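Let us start with the drawings in front of you: `C=C[N:8]=[N+:3]=[N-:6]` and `COC(=O)C[C:1]#[C:4]C`. What sits where? In the first molecule a vinyl group hangs on N8, N3 in the middle carries the formal plus charge, and N6 at the free end carries the formal minus charge. In the second, a triple bond joins C1 and C4. C1 bears a methylene group that carries the methyl ester, and C4 bears a plain methyl group. So the two ends of the alkyne differ, and the two ends of the azide differ too.

How many ways can these ends meet? Two. In path 1, drawn as `C=C[N:8]=[N+:3]=[N-:6].COC(=O)C[C:1]#[C:4]C>>C=C[n:8]1[n:3][n:6][c:1](CC(=O)OC)[c:4]1C`, the new bonds are N8-C4 and N6-C1. Path 2, drawn as `C=C[N:8]=[N+:3]=[N-:6].COC(=O)C[C:1]#[C:4]C>>C=C[n:8]1[n:3][n:6][c:4](C)[c:1]1CC(=O)OC`, makes N8-C1 and N6-C4 instead. Either way a ring of five atoms closes. The vinyl group stays on N8 on both paths. What differs is the neighbour of N8: the ring carbon beside it bears the methyl group on path 1 and the ester-bearing methylene on path 2.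

What would you expect from these drawings alone? The forecaster reasoned that the ester-bearing methylene beside N8 would press on the vinyl group in the transition state of path 2. The forecaster thought that the small methyl group of path 1 would spare the forming ring that trouble. It mistook N6 for the nucleophilic end of the azide, which is really the substituted nitrogen N8, and argued that N6 should seek the slightly more electron-poor alkyne carbon. It reasoned, probably wrongly, that the ester group should make C1 that carbon by inductive pull, which is likelier to leave C4 the more electron-poor one. It judged that path 1 would match this supposed polarity and that path 2 would invert it. The forecaster expected that path 1 would have the lower barrier.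

For the calculation, the setting, unless another is named: electronic energy, ωB97M-V/def2-TZVP//B3LYP-D3(BJ)/def2-SVP, the gas phase, with a barrier measured from the separated molecules. On the barriers, the blind forecast that path 1 would have the lower barrier does not hold: the barrier in electronic energy above the separated molecules at ωB97M-V/def2-TZVP//B3LYP-D3(BJ)/def2-SVP in the gas phase on path 2, 19.6 kcal/mol, and that on path 1, 19.4 kcal/mol, are about the same.

Now walk along each path to its saddle point. Which of the new bonds is the short one there, and how far has each come? The bond orders are of Wiberg's kind, in the IAO basis, at B3LYP-D3(BJ)/def2-SVP. N8-C4 at the transition state of path 1, 2.30 Å, is longer than N6-C1, 2.15 Å. N8-C4 has covered 18% of the way to its product bond order at the transition state of path 1, and N6-C1 has covered 22% of the way to its product bond order.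

Turn to path 2, with the partners swapped. N6-C4 at the transition state of path 2, 2.10 Å, is shorter than N8-C1, 2.26 Å. N8-C1 has covered 20% of the way to its product bond order at the transition state of path 2, and N6-C4 has covered 25% of the way to its product bond order.

Now put the two barriers beside each other. The barrier in electronic energy above the separated molecules at ωB97M-V/def2-TZVP//B3LYP-D3(BJ)/def2-SVP in the gas phase of path 1 and that of path 2 lie 0.2 kcal/mol apart, which counts as about the same. Path 1 and path 2 lie too close to name a winner.

Look at the saddle points once more, one question at a time. How do the two new bonds of each path compare in progress? At the transition state of path 1, N6-C1 and N8-C4 are about equally far along, and at the transition state of path 2, N6-C4 and N8-C1 are about equally far along. Where does the saddle point lie along the way? The transition state is early in both paths.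

What of the far end of each path, the two products? The reaction energy in electronic energy between the separate, relaxed molecules of the two sides at ωB97M-V/def2-TZVP//B3LYP-D3(BJ)/def2-SVP in the gas phase on path 2, -72.1 kcal/mol, is higher than that on path 1, -73.5 kcal/mol.

And the barriers from the method used for the geometries? The barrier in electronic energy above the separated molecules at B3LYP-D3(BJ)/def2-SVP in the gas phase on path 2, 12.6 kcal/mol, and that on path 1, 13.0 kcal/mol, are about the same.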